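`FC(F)(F)CC[S@H+:7][SiH2-:4]`

Start at S7 on the left of `FC(F)(F)CC[S@H+:7][SiH2-:4]>>FC(F)(F)CC[S:7][SiH3:4]`: it carries the hydrogen H7, the silicon atom Si4, and a chain of two methylene groups that ends in a trifluoromethyl group. Si4 carries two hydrogens of its own and a formal negative charge, and S7 carries a formal positive charge. The step drawn here, read from left to right, is a shift of a hydrogen from sulfur to silicon in the Lewis adduct of a silylene with a single thiol molecule, the second half of the insertion into the S-H bond, computed in the gas phase. Each side of the reaction is one molecule. The left-hand one, `FC(F)(F)CC[SH+:7][SiH2-:4]`, bears two opposite formal charges on neighbouring atoms and is neutral overall. The right-hand one, `FC(F)(F)CC[S:7][SiH3:4]`, bears no formal charge on any atom: the chain with its trifluoromethyl group runs to S7, and a silyl group with three hydrogens, built on Si4, is bonded to S7. On the product side Si4-H7 is the new bond, and S7-H7 is gone. H7 is the one atom that changes its partner, and its new partner is the silicon atom bonded to S7. A reaction energy here is the product side's energy less the reactant side's, taken between the reactant and the product, each at its lowest located minimum; the class is one in which one molecule becomes another; everything here is at B3LYP-D3(BJ)/def2-SVP in the gas phase, the geometries and harmonic frequencies too. This step's reaction energy: -43.8 kcal/mol in electronic energy, -43.1 kcal/mol with zero-point energy; the correction is +0.7 kcal/mol. The correction is a change in zero-point energy, the energy that every vibration keeps even at absolute zero: as many molecules leave as entered, and what changes is how stiff the vibrations are. Over all 17,607 computed steps in which one molecule becomes another, whatever their class, none larger than 26 non-hydrogen atoms, the median of the corrections is 0.0 kcal/mol and four in five fall between -0.9 kcal/mol and +1.9 kcal/mol; where no class is known, the rule by the count of molecules adds nothing to the electronic reaction energy; keep a margin of 1.9 kcal/mol. Counting this class alone, 141 steps give a median correction of +0.8 kcal/mol, four in five between +0.7 kcal/mol and +1.0 kcal/mol; this step's own correction lies at the lower end of that range. The class's rule gives a further step's reaction energy with zero-point energy as its electronic reaction energy plus 0.8 kcal/mol, and its margin is 0.2 kcal/mol, and at least four in five of the counted corrections lie that near the median; both margins are on the correction between the two kinds of energy, neither on the level's own error. Here the rule by the count of molecules leaves -43.8 kcal/mol as it stands, and the calculation gives -43.1 kcal/mol: a gap of 0.7 kcal/mol, inside that rule's margin of 1.9 kcal/mol. With the class's median instead, -43.8 kcal/mol plus 0.8 kcal/mol makes -43.0 kcal/mol, 0.1 kcal/mol away from the computed -43.1 kcal/mol, inside the class's margin of 0.2 kcal/mol; of the two the class's rule lands nearer.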